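`CC(C)Cc1ccc[n:4][c:7]1[N:5]=[N+:8]=[N-:1]`

An azide group sits on C7 of a pyridine ring, and C7 has two ring neighbours: the ring nitrogen N4 and a ring carbon that carries an isobutyl group: `CC(C)Cc1ccc[n:4][c:7]1[N:5]=[N+:8]=[N-:1]>>CC(C)Cc1ccc[n:4]2[c:7]1[n:5][n:8][n:1]2`. The step drawn here, read from left to right, is an azide-tetrazole ring closure.

How is the azide group built? Its three nitrogens form an open chain. N5 is bonded to C7, N8 stands in the middle with a formal positive charge, and N1 is the end atom with a formal negative charge. From N4 to N1 the connection runs through C7, N5 and N8.

Which bonds change? N4-N1 forms, and it is the one new bond of the drawing. C7-N5, a single bond in the reactant, gains double-bond character. The formal charges on N8 and N1 are gone from the product.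

What is new in the product? It holds a new five-membered ring, a tetrazole fused to the pyridine ring. N4, with only its two ring bonds in the reactant, now also bears N1 and belongs to both rings, as does C7.

Both barriers are electronic energies in the gas phase, counted from the reactant at its lowest located minimum, on geometries from B3LYP-D3(BJ)/def2-SVP. This step's barrier is 23.3 kcal/mol at M06-2X/def2-TZVP and 19.9 kcal/mol at ωB97M-V/def2-TZVP: it moves by -3.4 kcal/mol. In its class the 430 steps computed alike have a median move of -3.4 kcal/mol; between -3.6 kcal/mol and -2.9 kcal/mol fall eight of ten moves: this step lies inside that span. Take the barrier at M06-2X/def2-TZVP of a next step computed alike and add the median of its class; the barrier at ωB97M-V/def2-TZVP should lie within 0.5 kcal/mol of that: eight of ten or more of the steps counted came within the allowance. By themselves this step's two barriers differ by 3.4 kcal/mol; the sum with the median is 19.9 kcal/mol, 0.0 kcal/mol the distance left: within the allowance. The 430 steps counted include this step.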